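Notes for later: one saddle point, several levels. Groups first. In `C[C:8]#[N+:5][CH2-:2]` the carbon C8 carries a methyl group and is joined to N5, which bears the formal positive charge; the other end, C2, is a bare methylene end with the formal negative charge. In `CCC[C:3]#[C:6]C` the triple bond has a methyl group on C6 and a propyl chain on C3. Written out, the step is `C[C:8]#[N+:5][CH2-:2].CCC[C:3]#[C:6]C>>CCC[C:3]1=[C:6](C)[C:8](C)=[N:5][CH2:2]1`. As drawn, from left to right, this step is a 1,3-dipolar cycloaddition of a nitrile ylide to an alkyne. Reading the labels, C8-C6 forms and C2-C3 forms, so the two methyl-bearing carbons end up bonded to each other and the methylene end goes onto the carbon with the propyl chain. The product is a ring of five atoms, C2, C3, C6, C8 and N5, with one double bond between C3 and C6 and another between C8 and N5.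

The saddle point and the minima on both sides were optimised at B3LYP-D3(BJ)/def2-SVP, and every other level here is a single point on those geometries. So what is open? How high does the saddle point stand above the two separated molecules? How far does that number differ from one level to the next? And how far does the energy of the whole step differ? Unless something else is named, an energy here is an electronic energy at B3LYP-D3(BJ)/def2-SVP in the gas phase, and a barrier is counted from the separated molecules.

Shifts first, each counted from the level of the geometries. In electronic energy in the gas phase, the change from B3LYP-D3(BJ)/def2-SVP to M06-2X/def2-TZVP//B3LYP-D3(BJ)/def2-SVP raises the barrier, counted from the separated molecules, by 3.2 kcal/mol. Now a pair of levels with one functional and two basis sets. For the first of the pair, in electronic energy in the gas phase, the change from B3LYP-D3(BJ)/def2-SVP to PBE0-D3(BJ)/def2-SVP//B3LYP-D3(BJ)/def2-SVP moves the barrier, counted from the separated molecules, by 0.7 kcal/mol, which counts as about the same. For its partner, in electronic energy in the gas phase, the change from B3LYP-D3(BJ)/def2-SVP to PBE0-D3(BJ)/def2-TZVP//B3LYP-D3(BJ)/def2-SVP moves the barrier, counted from the separated molecules, by 0.6 kcal/mol, which counts as about the same. The last pair is built the same way, with one functional and two basis sets. Here in electronic energy in the gas phase, the change from B3LYP-D3(BJ)/def2-SVP to ωB97X-D/def2-SVP//B3LYP-D3(BJ)/def2-SVP raises the barrier, counted from the separated molecules, by 2.2 kcal/mol. Its partner completes the list: in electronic energy in the gas phase, the change from B3LYP-D3(BJ)/def2-SVP to ωB97X-D/def2-TZVP//B3LYP-D3(BJ)/def2-SVP raises the barrier, counted from the separated molecules, by 3.9 kcal/mol.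

Now the barriers themselves, level by level. With the saddle point and the minima on both sides kept as optimised at B3LYP-D3(BJ)/def2-SVP, the barrier in electronic energy above the separated molecules in the gas phase comes to 8.8 kcal/mol at B3LYP-D3(BJ)/def2-SVP, 12.0 kcal/mol at M06-2X/def2-TZVP, 8.1 kcal/mol at PBE0-D3(BJ)/def2-SVP, 9.4 kcal/mol at PBE0-D3(BJ)/def2-TZVP, 11.0 kcal/mol at ωB97X-D/def2-SVP and 12.7 kcal/mol at ωB97X-D/def2-TZVP.

The same six levels also cover the whole step, ring product against the two starting molecules. The step starts from a -90.6 kcal/mol reaction energy in electronic energy between the separate, relaxed molecules of the two sides at B3LYP-D3(BJ)/def2-SVP in the gas phase. Next comes a -89.1 kcal/mol reaction energy in electronic energy between the separate, relaxed molecules of the two sides at M06-2X/def2-TZVP//B3LYP-D3(BJ)/def2-SVP in the gas phase. The first pair of levels has a -101.0 kcal/mol reaction energy in electronic energy between the separate, relaxed molecules of the two sides at PBE0-D3(BJ)/def2-SVP//B3LYP-D3(BJ)/def2-SVP in the gas phase and a -97.2 kcal/mol reaction energy in electronic energy between the separate, relaxed molecules of the two sides at PBE0-D3(BJ)/def2-TZVP//B3LYP-D3(BJ)/def2-SVP in the gas phase. The second pair has a -98.8 kcal/mol reaction energy in electronic energy between the separate, relaxed molecules of the two sides at ωB97X-D/def2-SVP//B3LYP-D3(BJ)/def2-SVP in the gas phase and a -94.0 kcal/mol reaction energy in electronic energy between the separate, relaxed molecules of the two sides at ωB97X-D/def2-TZVP//B3LYP-D3(BJ)/def2-SVP in the gas phase.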